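In `c1csc([C:9]#[N+:6][O-:1])c1.COC(=O)[C:4](F)=[CH2:3]>>COC(=O)[C@:4]1(F)[C:9](c2cccs2)=[N:6][O:1][CH2:3]1` two bonds have to be made, C9-C4 and O1-C3. As drawn, no bond breaks outright, though C4-C3 drops to a single bond and C9-N6 goes from triple to double. As drawn, from left to right, this step is a 1,3-dipolar cycloaddition of a nitrile oxide to an alkene. The thiophene ring stays on C9, the fluorine and the ester group stay on C4, and C4, C9, N6, O1 and C3 end up in a five-membered ring.

The saddle point has the ester carbonyl group s-cis to the C4-C3 double bond, and there the reacting atoms form a ring of five atoms. It was optimised, along with the minima on both sides, at B3LYP-D3(BJ)/def2-SVP in gas phase; every other level here is a single point on those structures. Anyone planning this reaction has the same questions. How high is the barrier, and how much energy comes out? And how far do those two numbers differ from level to level?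

The setting, unless another is named: electronic energy, B3LYP-D3(BJ)/def2-SVP, the gas phase, with a barrier measured from the separated molecules. For this step the calculation gives a barrier of 7.5 kcal/mol at B3LYP-D3(BJ)/def2-SVP in the gas phase, in electronic energy, above the separated molecules, next to a -40.4 kcal/mol reaction energy at B3LYP-D3(BJ)/def2-SVP in the gas phase, in electronic energy, between the separate, relaxed molecules of the two sides.

Now keep the basis set and remove the dispersion correction from the method. The calculation returns a barrier of 17.8 kcal/mol at B3LYP/def2-SVP//B3LYP-D3(BJ)/def2-SVP in the gas phase, in electronic energy, above the separated molecules, with a -32.4 kcal/mol reaction energy at B3LYP/def2-SVP//B3LYP-D3(BJ)/def2-SVP in the gas phase, in electronic energy, between the separate, relaxed molecules of the two sides. In electronic energy in the gas phase, the change from B3LYP-D3(BJ)/def2-SVP to B3LYP/def2-SVP//B3LYP-D3(BJ)/def2-SVP raises the barrier, counted from the separated molecules, by 10.3 kcal/mol.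

Then keep the method of the optimisation and swap the basis set. This single point comes to a barrier of 5.8 kcal/mol at B3LYP-D3(BJ)/6-31G(d)//B3LYP-D3(BJ)/def2-SVP in the gas phase, in electronic energy, above the separated molecules, with a -44.1 kcal/mol reaction energy at B3LYP-D3(BJ)/6-31G(d)//B3LYP-D3(BJ)/def2-SVP in the gas phase, in electronic energy, between the separate, relaxed molecules of the two sides. In electronic energy in the gas phase, the change from B3LYP-D3(BJ)/def2-SVP to B3LYP-D3(BJ)/6-31G(d)//B3LYP-D3(BJ)/def2-SVP lowers the barrier, counted from the separated molecules, by 1.7 kcal/mol.

Next, functional and basis set both change. Here the calculation has a barrier of 10.9 kcal/mol at PBE0-D3(BJ)/def2-TZVP//B3LYP-D3(BJ)/def2-SVP in the gas phase, in electronic energy, above the separated molecules, beside a -43.5 kcal/mol reaction energy at PBE0-D3(BJ)/def2-TZVP//B3LYP-D3(BJ)/def2-SVP in the gas phase, in electronic energy, between the separate, relaxed molecules of the two sides. In electronic energy in the gas phase, the change from B3LYP-D3(BJ)/def2-SVP to PBE0-D3(BJ)/def2-TZVP//B3LYP-D3(BJ)/def2-SVP raises the barrier, counted from the separated molecules, by 3.4 kcal/mol.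

The final entry is a further functional on the basis set of the optimisation. It yields a barrier of 12.0 kcal/mol at ωB97X-D/def2-SVP//B3LYP-D3(BJ)/def2-SVP in the gas phase, in electronic energy, above the separated molecules, along with a -46.5 kcal/mol reaction energy at ωB97X-D/def2-SVP//B3LYP-D3(BJ)/def2-SVP in the gas phase, in electronic energy, between the separate, relaxed molecules of the two sides. In electronic energy in the gas phase, the change from B3LYP-D3(BJ)/def2-SVP to ωB97X-D/def2-SVP//B3LYP-D3(BJ)/def2-SVP raises the barrier, counted from the separated molecules, by 4.5 kcal/mol.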